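One bond has to be made and one has to be broken in `C[C:8](=[O:3])[SiH2:6]C1CCC1>>C[C:8][O:3][SiH2:6]C1CCC1`: Si6-O3 forms and Si6-C8 breaks. The step drawn here, read from left to right, is a 1,2-shift of silicon from carbon to oxygen in an acylsilane. The reactant `C[C:8](=[O:3])[SiH2:6]C1CCC1` is a neutral molecule with no formal charge on any atom. Its carbonyl carbon C8 has three neighbours as drawn: the carbon of a methyl group, O3 through a double bond, and Si6 through a single bond. O3 is a terminal oxygen with C8 as its sole neighbour. Si6 has four neighbours: C8, two hydrogens and one carbon of a saturated four-membered ring, the cyclobutyl group. That ring carbon bears one hydrogen, and the other three ring atoms are methylene groups. Si6 and O3 have no bond between them in the reactant; both are bonded to C8, which links them. C8, O3 and Si6 are the three reacting atoms. The methyl group on C8, the two hydrogens on Si6 and the cyclobutyl group stand on the same atoms on both sides of the arrow. The unit that changes its place is the whole silyl group, Si6 with its two hydrogens and the ring. In the product `C[C:8][O:3][SiH2:6]C1CCC1`, Si6-O3 is the new bond and C8-O3 drops to a single bond. O3 now bears C8 and Si6, and C8 bears the methyl group and O3 alone: a carbene centre with two neighbours and no hydrogen, drawn without charge. The geometries come from B3LYP-D3(BJ)/def2-SVP; the barriers, electronic energies in the gas phase, count from the reactant at its lowest located minimum. This step's barrier reads 36.5 kcal/mol at B3LYP-D3(BJ)/def2-SVP and 33.1 kcal/mol at B3LYP-D3(BJ)/def2-TZVP, a move by -3.4 kcal/mol. The class's own record, 81 steps computed alike: a median move of -3.6 kcal/mol, eight of ten from -4.1 kcal/mol to -3.2 kcal/mol: this step lies inside that span. A next step of this class computed alike: its barrier at B3LYP-D3(BJ)/def2-SVP plus the class's median, give or take 0.5 kcal/mol, is what to expect at B3LYP-D3(BJ)/def2-TZVP: it held in eight of ten or more of these steps. On this step itself 36.5 kcal/mol with the median added gives 32.9 kcal/mol, 0.2 kcal/mol from the 33.1 kcal/mol at B3LYP-D3(BJ)/def2-TZVP: within that allowance; without the median added the miss is 3.4 kcal/mol; this step is one of the 81 steps counted.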